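I start with the drawing: `c1csc(/[CH:1]=[CH:3]/[CH:8]=[CH2:6])c1.CO/[CH:7]=[CH:9]/C#N>>CO[C@H:7]1[CH2:6][CH:8]=[CH:3][C@@H:1](c2cccs2)[C@@H:9]1C#N`. C1 carries the thiophene ring and sits at one end of the four-carbon chain. C6 sits at the other end as a bare methylene carbon. On the partner, C7 carries the methoxy group and C9 carries the cyano group. The step drawn here, read from left to right, is a Diels-Alder reaction. I read off the bonds now. C6-C7 forms. C1-C9 forms. The six-membered ring of the product closes with them, so C6, C7, C9, C1, C3 and C8 all end up in it. C6-C8 drops to a single bond. C3-C1 drops to a single bond. C7-C9 drops to a single bond. C8-C3 rises to a double bond.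

At the saddle point the reacting atoms form a ring of six atoms, and its shape is exo, with the cyano group as the reference. The saddle point and the minima on both sides were optimised at B3LYP-D3(BJ)/def2-SVP. Every other level here is a single point on those geometries. Two questions are open. How high is the barrier? And how far does the number differ from level to level?

I begin at the geometry's own level. What follows is electronic energy at B3LYP-D3(BJ)/def2-SVP in the gas phase, with each barrier counted from the separated molecules, wherever nothing else is named. The calculation gives this saddle point a 16.8 kcal/mol barrier above the separated molecules, in electronic energy at B3LYP-D3(BJ)/def2-SVP in the gas phase.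

I go on by name, one functional after another, one basis set after another. I keep the functional's name and change the basis set, and I write down a 20.5 kcal/mol barrier above the separated molecules, in electronic energy at B3LYP-D3(BJ)/def2-TZVP//B3LYP-D3(BJ)/def2-SVP in the gas phase. Next I change the name of the functional and find a 14.8 kcal/mol barrier above the separated molecules, in electronic energy at PBE0-D3(BJ)/def2-SVP//B3LYP-D3(BJ)/def2-SVP in the gas phase. The fourth level has a 17.4 kcal/mol barrier above the separated molecules, in electronic energy at PBE0-D3(BJ)/def2-TZVP//B3LYP-D3(BJ)/def2-SVP in the gas phase.

Now the product side, in the same order. I begin with a reaction energy that comes to -30.8 kcal/mol between the separate, relaxed molecules of the two sides, in electronic energy at B3LYP-D3(BJ)/def2-SVP in the gas phase. The next entry is a reaction energy that comes to -24.2 kcal/mol between the separate, relaxed molecules of the two sides, in electronic energy at B3LYP-D3(BJ)/def2-TZVP//B3LYP-D3(BJ)/def2-SVP in the gas phase. After it I write a reaction energy that comes to -40.4 kcal/mol between the separate, relaxed molecules of the two sides, in electronic energy at PBE0-D3(BJ)/def2-SVP//B3LYP-D3(BJ)/def2-SVP in the gas phase. I finish this list with a reaction energy that comes to -34.9 kcal/mol between the separate, relaxed molecules of the two sides, in electronic energy at PBE0-D3(BJ)/def2-TZVP//B3LYP-D3(BJ)/def2-SVP in the gas phase.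

Back to the saddle point, and to each barrier set against the geometry's own level. With B3LYP-D3(BJ)/def2-SVP as the reference, B3LYP-D3(BJ)/def2-TZVP//B3LYP-D3(BJ)/def2-SVP gives a barrier, counted from the separated molecules, that is 3.7 kcal/mol higher, in electronic energy in the gas phase. On to the next name: with B3LYP-D3(BJ)/def2-SVP as the reference, PBE0-D3(BJ)/def2-SVP//B3LYP-D3(BJ)/def2-SVP gives a barrier, counted from the separated molecules, that is 2.0 kcal/mol lower, in electronic energy in the gas phase. And the remaining one: with B3LYP-D3(BJ)/def2-SVP as the reference, PBE0-D3(BJ)/def2-TZVP//B3LYP-D3(BJ)/def2-SVP moves the barrier, counted from the separated molecules, by no more than 0.6 kcal/mol, in electronic energy in the gas phase: the two values count as about the same.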